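`C[C:6]#[N+:3][CH2-:7].CS(=O)(=O)/[N:4]=[CH:5]/C>>CS(=O)(=O)[N:4]1[CH2:7][N:3]=[C:6](C)[C@H:5]1C`

`[CH:6]#[N+:3][CH2-:7].CS(=O)(=O)/[N:4]=[CH:5]/C>>CS(=O)(=O)[N:4]1[CH2:7][N:3]=[CH:6][C@H:5]1C`

The pair shown is made of two reactions of a single class: from left to right as drawn, a 1,3-dipolar cycloaddition of a nitrile ylide to an imine each time.

The methyl member and the hydrogen member start from one imine: C5 carries a methyl group and a hydrogen, and N4, double-bonded to C5, carries a methylsulfonyl group. The other molecule on each left-hand side is a nitrile ylide, a chain of C6, N3 and C7 with a carbon-nitrogen triple bond at the C6 end; N3 bears a positive formal charge, and the methylene end C7 bears a negative one. The right-hand side of each reaction is a single molecule, a five-membered ring of C5, C6, N3, C7 and N4. Two bonds form in each reaction, C6-C5 and C7-N4, and neither exists on the left-hand side. The C5-N4 double bond drops to a single bond. The carbon-nitrogen triple bond of the ylide appears in the ring as a double bond, and both formal charges are gone. No bond breaks as drawn. The one group that changes sits on C6: the methyl member has a methyl group there, the hydrogen member a hydrogen. C6 is an atom whose bonds change, so the group stands directly on a reacting atom on both sides: on the left on the triply bonded ylide carbon, on the right on the ring carbon that joins C5 and N3.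

Neither kind of energy has structures of its own: structures and harmonic frequencies are those of B3LYP-D3(BJ)/def2-SVP; the reaction energies compared come from the single level B3LYP-D3(BJ)/def2-SVP, for the gas phase; both reaction energies are defined alike: the difference between the separate, relaxed molecules of the two sides, with the left-hand side subtracted; reaction energies are ranked with their signs, the more negative being the lower, and not ranked at 1.0 kcal/mol or less apart; free energy is meant at 298.15 K, with each molecule as an ideal gas at 1 atm; where two molecules become one, the free motion of two is traded for vibration in one, and the entropy so lost puts the reaction energy in free energy above the electronic one. The methyl member's reaction energy in electronic energy amounts to -66.7 kcal/mol, the hydrogen member's to -64.6 kcal/mol, so that the methyl member lies 2.1 kcal/mol lower. The reaction energies in free energy are -47.3 kcal/mol (the methyl member) and -45.6 kcal/mol (the hydrogen member): a difference of 1.7 kcal/mol, and the methyl member lies lower. Subtracting the methyl member's reaction energy from the hydrogen member's gives the energy of a formal exchange: the hydrogen member's reaction forwards, the methyl member's backwards. The shifts from electronic energy to free energy are +19.4 kcal/mol (the methyl member) and +19.0 kcal/mol (the hydrogen member); with its sign, the difference is +2.1 kcal/mol before and +1.7 kcal/mol after the change, 0.4 kcal/mol apart. Within the class (41 counted pairs from 41 reactions), a pair's difference changes by a median of 0.3 kcal/mol, against 19.2 kcal/mol for a reaction energy alone, both as sizes; in eight pairs out of ten the change is 0.5 kcal/mol or less; a lower member is named in electronic energy in 35 pairs; in free energy that member stays lower in 32, gives way in none, and the call is too close in 3; this pair is part of that count. For a pair of the class that was not counted, the difference in electronic energy is kept as the estimate in free energy, with 0.5 kcal/mol either way covering eight cases out of ten; of the 35 ranked pairs the ranking survives in 32; one reaction energy alone shifts by 19.2 kcal/mol in the median, at least double the 0.3 kcal/mol of a difference; the accuracy of the harmonic treatment is not what these counts test. In this pair the difference changes by 0.4 kcal/mol, within the rule's 0.5 kcal/mol; and the methyl member keeps the lower reaction energy from electronic energy to free energy.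

How often such an estimate holds was counted on some computed cases of the class; for further cases it may hold less often.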